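Take the drawing and read off what sits on or next to the reacting atoms: `C1CCC(C[C:7](=[O:9])[CH2:1][SiH3:6])C1>>C1CCC(C[C:7]([O:9][SiH3:6])=[CH2:1])C1`. The step drawn here, read from left to right, is a 1,3-shift of a silyl group from carbon to oxygen.

What do you have on the left? A ketone, with O9 doubly bonded to the carbonyl carbon C7. And what are the two carbon neighbours of C7? One is C1, a methylene carbon that bears the silyl group. The other is a methylene group that carries a cyclopentyl ring. That ring has five carbon atoms. What sits on the silicon? Si6 has three hydrogens, and on the left C1 is its only other partner.

And what do you have on the right? A silyl enol ether, in which O9 bridges C7 and Si6, and C1 has become a methylene end with two hydrogens. Which bonds are new, and which are gone? Si6-O9 forms and Si6-C1 breaks, as Si6 passes from C1 to O9. Now look at the carbon skeleton and the oxygen. C1-C7 rises to a double bond, and C7-O9 drops to a single bond. The oxygen O9, bonded to C7 alone on the left, has two partners on the right.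

By reaction energy is meant the difference between the reactant and the product, each at its lowest located minimum; the two levels differ in how the energy is computed, not in the structures: the geometries are those of B3LYP-D3(BJ)/def2-SVP; all energies are electronic energies in the gas phase. This step's reaction energy reads -10.3 kcal/mol at M06-2X/def2-TZVP and -7.2 kcal/mol at ωB97M-V/def2-TZVP: the reaction energy shifts by +3.1 kcal/mol. Within the class, over 203 counted steps, the shift has its median at +2.9 kcal/mol; +2.5 kcal/mol to +3.4 kcal/mol holds eight of ten; this step, one of those counted, lies inside that span. For a further step in this class, add 2.9 kcal/mol to its reaction energy at M06-2X/def2-TZVP to estimate the one at ωB97M-V/def2-TZVP; 0.5 kcal/mol is the margin (how far that span reaches from its median); what the margin covers is the shift's spread among the counted steps, not the error of either level. Worked on this step, -10.3 kcal/mol plus 2.9 kcal/mol makes -7.4 kcal/mol; the value computed at ωB97M-V/def2-TZVP is -7.2 kcal/mol, a gap of 0.2 kcal/mol, inside the margin.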